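Four bonds to track in `CCC(=O)[C@H:5]1[CH:7]=[CH:3][O:1]1>>CCC(=O)/[CH:5]=[CH:7]/[CH:3]=[O:1]`: O1-C5 breaks, O1-C3 rises to a double bond, C7-C5 rises to a double bond, and C3-C7 drops to a single bond. Of those four, O1-C5 is the one bond that goes away altogether; the other three stay between the same atoms and change order. No pair of atoms that is apart in the reactant ends up bonded, and no hydrogen moves.

Reading the left side: the reactant has a four-membered ring of O1, C3, C7 and C5. C5 is the saturated ring carbon; it holds one hydrogen, the propanoyl group, and its ring bonds to O1 and C7. C7 and C3 are the two alkene carbons of the ring, and C3 is tied to O1. The ring oxygen therefore has two carbon neighbours, C3 and C5, and the step takes one of them away.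

Take O1-C5 out and the four ring atoms become an open chain running C5, C7, C3, O1. O1 has one neighbour left, so it needs a double bond to C3, and C3 becomes an aldehyde carbon. The double bond of the ring moves along the chain and ends up between C7 and C5.

The product is an open six-carbon chain: the aldehyde at C3, the C7-C5 double bond drawn trans, and the ketone of the propanoyl group on C5. The propanoyl group carries no labels and none of its bonds changes. C5 is a stereocentre in the reactant and an alkene carbon in the product. Counting double bonds as drawn gives two on the left and three on the right: the ring is what is given up for the third. In the transition state of this ring opening, a carbonyl group is s-cis to the reacting double bond beside it.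

Each number in a solvent rests on single points at the gas-phase geometries, in electronic energy at B3LYP-D3(BJ)/def2-SVP, and is set against the gas phase; the barrier is counted from the minimum at the reactant end of the path; up to 0.5 kcal/mol counts as about the same. In the calculation the ring opening has a barrier of 24.1 kcal/mol in the gas phase. With the conductor-like model, acetonitrile lowers the barrier by 0.4 kcal/mol; toluene lowers it by 0.2 kcal/mol: both count as about the same as in the gas phase. With SMD, acetonitrile lowers the barrier by 0.2 kcal/mol; toluene leaves it unchanged to the tenth of a kcal/mol: both count as about the same as in the gas phase. The conductor-like model and SMD lie within 0.5 kcal/mol of each other in the barrier, for each solvent. Charges are IAO charges. The labelled atoms are O1, C3, C7 and C5 as drawn, the ring oxygen, the two alkene carbons of the ring and the ring carbon bearing the propanoyl group, and at them O1-C5 breaks, O1-C3 rises to a double bond, C7-C5 rises to a double bond and C3-C7 drops to a single bond. Signs aside, the labelled atoms bear 0.13 e more charge at the transition state than at the reactant end of the path. Of every 100 steps computed alike whose labelled atoms bear over 0.10 e more charge, signs aside, at the transition state, acetonitrile in the conductor-like model lowers the barrier in 64, leaves it about the same in 20 and raises it in 16: this step is one of the 20 with about the same barrier; in SMD acetonitrile leaves this step's barrier about the same.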